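What happens to the atoms in `FC(F)(F)[C:6]([O:8][CH2:9][C:2](Cl)=[CH2:3])=[NH:4]>>FC(F)(F)[C:6](=[O:8])[NH:4][CH2:3][C:2](Cl)=[CH2:9]`, how high is the barrier of this step, and where does the step stand among its class?

N4-C3 has to be made and O8-C9 has to be broken. The step drawn here, read from left to right, is a [3,3]-sigmatropic rearrangement of an allylic imidate to an amide (the Overman type).

The reactant `[CH2:3]=[C:2](Cl)[CH2:9][O:8][C:6](=[NH:4])C(F)(F)F` is an open chain with no ring. C6 carries the trifluoromethyl group, a double bond to N4 and a single bond to O8. N4 bears one hydrogen beside its link to C6. O8 joins C6 to C9, a methylene carbon. C9 is joined to C2, which carries the chlorine atom and a double bond to C3, a terminal methylene carbon. The six reacting atoms run in one chain, N4, C6, O8, C9, C2, C3, with a double bond at each end of the chain and O8-C9 in its middle. The two ends of that chain, N4 and C3, are the atoms that become bonded. At the saddle point the reacting atoms form a ring of six atoms, a chair.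

Four bonds of the chain change their order. C6-O8 rises to a double bond and N4-C6 drops to a single bond. C9-C2 rises to a double bond and C2-C3 drops to a single bond. C6 and C2 gain no neighbour and lose none, and C9 and C3 each keep two hydrogens.

The product `[CH2:9]=[C:2](Cl)[CH2:3][NH:4][C:6](=[O:8])C(F)(F)F` is again an open chain. New in it are the link from N4 to C3 and the carbonyl group at C6, and C2 now bears C9 as its terminal methylene carbon.

Barriers from the reactant at its lowest located minimum, in electronic energy, in the gas phase, on geometries optimised at B3LYP-D3(BJ)/def2-SVP. The barrier of this step: 35.0 kcal/mol at B3LYP-D3(BJ)/def2-SVP; 33.5 kcal/mol at B3LYP-D3(BJ)/def2-TZVP; the move, -1.5 kcal/mol. The class's own record, 85 steps computed alike: a median move of -1.3 kcal/mol, eight of ten from -2.3 kcal/mol to -0.1 kcal/mol: this step lies inside that span. For a next step of this class computed alike: add the class's median to the barrier at B3LYP-D3(BJ)/def2-SVP and allow for 1.2 kcal/mol: so near the sum came to the barrier at B3LYP-D3(BJ)/def2-TZVP in eight of ten or more of these steps. Held against this step: the sum, 33.7 kcal/mol, lies 0.2 kcal/mol from the barrier at B3LYP-D3(BJ)/def2-TZVP, 33.5 kcal/mol: inside the allowance.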